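`C[N+:2](=[CH2:6])[N-:9]C(=O)C(F)(F)F.C/[CH:4]=[CH:1]\CC#N`

C6-C4 and N9-C1 are the two bonds you have to make here, and this is the drawing to read them from: `C[N+:2](=[CH2:6])[N-:9]C(=O)C(F)(F)F.C/[CH:4]=[CH:1]\CC#N>>C[N:2]1[CH2:6][C@H:4](C)[C@H:1](CC#N)[N:9]1C(=O)C(F)(F)F`. The step drawn here, read from left to right, is a 1,3-dipolar cycloaddition of an azomethine imine to an alkene.

What do you have on the left? Two separate molecules. The first is `[CH2:6]=[N+:2](C)[N-:9]C(=O)C(F)(F)F`, the dipole, with the positive formal charge on N2 and the negative formal charge on N9. C6 is its methylene end, double-bonded to N2, and N9 carries a trifluoroacetyl group. The second is `C/[CH:4]=[CH:1]\CC#N`, an open-chain alkene whose double bond joins C4 and C1 in a cis arrangement. A methyl group stands on C4 and a cyanomethyl group on C1.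

And on the right? One molecule, `C[C@H]1CN(C)N(C(=O)C(F)(F)F)[C@H]1CC#N`, built around a five-membered ring of two nitrogens and three carbons.

Which atoms pair up? C6 of the dipole takes C4 of the alkene as its new partner, and C6-C4 closes one side of the ring. N9 takes C1, and N9-C1 closes the other side. What do the old double bonds become? C6-N2 drops to a single bond, and C4-C1 drops to a single bond. Neither link is lost outright, as the drawing has it. What about the formal charges? The product carries none on N2 or N9. Look finally at C4 and C1 on the right: both are drawn as stereocentres.

Throughout this class two molecules become one; each reaction energy is the difference between the separate, relaxed molecules of the two sides: what the product side has, less what the reactant side has; energies, geometries and harmonic frequencies alike come from B3LYP-D3(BJ)/def2-SVP, gas phase; free energies are for ideal gases at 298.15 K, each species at 1 atm. The correction of this step is +21.1 kcal/mol: its reaction energy is -45.8 kcal/mol in electronic energy and -24.7 kcal/mol in free energy. By itself the entropy term is +17.5 kcal/mol: of two molecules' translation and rotation only one molecule's is left in the product; the rest of the correction, +3.6 kcal/mol, is zero-point energy and thermal enthalpy. Across all classes, over 22,021 computed steps in which two molecules become one (none larger than 28 non-hydrogen atoms), the median correction is +18.1 kcal/mol, four in five from +16.1 kcal/mol to +19.7 kcal/mol; where no class is known, add 18.1 kcal/mol to the electronic reaction energy and keep a margin of 2.0 kcal/mol. The margin is too narrow for some kinds of joining, though, whose correction is only about 15 kcal/mol. For the 238 steps counted in this class alone the correction has a median of +18.7 kcal/mol and spans +17.7 kcal/mol to +19.7 kcal/mol in four cases of five; this step's own correction lies over that range. The finer rule puts the reaction energy in free energy of a further step of the class at its electronic reaction energy plus 18.7 kcal/mol, margin 1.0 kcal/mol, as far as that range reaches from the median; a margin here is on the correction alone, not on the reaction energy's own accuracy. Worked on this step, the rule by the count of molecules gives -27.7 kcal/mol; computed: -24.7 kcal/mol; 3.0 kcal/mol apart, outside the count's margin of 2.0 kcal/mol. With the class known, -45.8 kcal/mol plus 18.7 kcal/mol comes to -27.1 kcal/mol, which leaves 2.4 kcal/mol to the computed -24.7 kcal/mol, outside the class's margin of 1.0 kcal/mol; the nearer estimate is the class's.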